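The forecaster could see the two drawn structures, `C=CC[S@@](=O)C(C)C` and `C=CCOSC(C)C`, the list of bonds that change, and the kind of calculation that was to be done. No energy, no distance and no bond order of the calculation lay before it.

What do the structures alone say? In `CC(C)[S@@:1]([CH2:4][CH:9]=[CH2:2])=[O:8]` the sulfur S1 carries an isopropyl group, the oxygen O8 and an allyl chain that runs from C4 through C9 to C2. In `CC(C)[S:1][O:8][CH2:2][CH:9]=[CH2:4]` the same chain hangs from the oxygen by its other end. C2-O8 forms and C4-S1 breaks. C9-C4 rises to a double bond, while C2-C9 and S1-O8 each drop to a single bond. The atoms S1, O8, C2, C9 and C4 close a ring of five at the saddle point.

How did the forecaster picture that ring? The forecaster reasoned that the shift would go through one cyclic transition state. It thought that the isopropyl group would be a spectator. The forecaster argued that the allyl chain bears no substituent that could bias either end, so it expected both changing bonds to be partially developed there. The forecaster judged that the product should lie close in energy to the reactant, and it concluded that the transition state would be central.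

What did it expect of the barrier? The forecaster reasoned that the bond from sulfur to carbon should be long and weak from the start, and it thought the oxygen would be nucleophilic. From this it expected a climb that a thermal reaction could still manage, set somewhat up for an allyl group without any activation.

Where do the two bonds stand in the calculation? The saddle point found has C2-O8 at 2.09 Å and C4-S1 at 2.48 Å at the transition state, with a single imaginary frequency of 269i cm-1. For reference, the calculation gives C4-S1 measuring 1.87 Å at the reactant end of the path and C2-O8 measuring 1.43 Å at the product end of the path. As to the course of the path, the path runs in one stage.

How far has each bond changed? A word on the scales is needed: the bond orders are of Wiberg's kind, in the IAO basis and the charges are IAO charges, at B3LYP-D3(BJ)/def2-SVP. The calculation gives a bond order of 0.35 for C2-O8 at the transition state and a bond order of 0.36 for C4-S1. Along the allyl chain it gives a bond order of 1.46 for C9-C4 and a bond order of 1.49 for C2-C9. In terms of progress, C2-O8 has made 36% of its change in bond order, and C4-S1 has made 57% of its change in bond order. On average, the two forming and breaking bonds have made 46% of their change in bond order on average.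

How high is the climb? The convention comes in at this point: what follows is free energy (low modes after Grimme, 1 M) at B3LYP-D3(BJ)/def2-TZVP on geometries from B3LYP-D3(BJ)/def2-SVP in the gas phase wherever nothing else is named, with each barrier counted from the minimum at the reactant end of the path. The calculation gives a 19.3 kcal/mol barrier in free energy (low modes after Grimme, 1 M) above the minimum at the reactant end of the path at B3LYP-D3(BJ)/def2-TZVP//B3LYP-D3(BJ)/def2-SVP in the gas phase. Between the two ends it gives a reaction energy of 2.5 kcal/mol in free energy (low modes after Grimme, 1 M) between the minima at the two ends of the path at B3LYP-D3(BJ)/def2-TZVP//B3LYP-D3(BJ)/def2-SVP in the gas phase.

Now the guesses, one at a time. On the place of the saddle point along the path: the blind forecast that the transition state would be central holds: the transition state is central. On the new bond to oxygen: the blind forecast of 2.05 Å for C2-O8 at the transition state came out 0.04 Å too short, which counts as a hit. On the bond that sulfur gives up: the forecast of 2.40 Å for C4-S1 came out 0.08 Å too short, which counts as a hit. On the height: the blind forecast of 22.0 kcal/mol for the barrier in free energy (low modes after Grimme, 1 M) above the minimum at the reactant end of the path at B3LYP-D3(BJ)/def2-TZVP//B3LYP-D3(BJ)/def2-SVP in the gas phase came out 2.7 kcal/mol too high.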